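`C[N+:9](=[CH2:3])[N-:7]C(=O)C(F)(F)F.CCC[CH:4]=[CH2:8]>>CCC[C@H:4]1[N:7](C(=O)C(F)(F)F)[N:9](C)[CH2:3][CH2:8]1`

`C[N+:9](=[CH2:3])[N-:7]C(=O)C(F)(F)F.C1CC1[CH:4]=[CH2:8]>>C[N:9]1[CH2:3][CH2:8][C@H:4](C2CC2)[N:7]1C(=O)C(F)(F)F`

The two reactions shown share their class: either one, taken from left to right as drawn, is a 1,3-dipolar cycloaddition of an azomethine imine to an alkene.

One group separates the two structures: the substituent on C4 is a propyl group in the propyl member and a cyclopropyl group, a three-membered carbon ring, in the cyclopropyl member. The left-hand side of each reaction holds two separate molecules. One is the same azomethine imine in both members: C3 is a methylene carbon doubly bonded to N9, N9 carries a methyl group and a positive formal charge, and N7, attached to N9, carries a trifluoroacetyl group and a negative formal charge. The other is a terminal alkene, with C4 doubly bonded to the methylene carbon C8. The right-hand side of each reaction holds one neutral molecule, built around a five-membered ring of the atoms C3, C8, C4, N7 and N9. Two new bonds form in both members: C3-C8 and N7-C4. C3-N9 drops to a single bond, C8-C4 drops to a single bond, and both formal charges are gone. On the left-hand side the changed group sits on the alkene carbon C4, an atom whose bonds change. On the right-hand side it sits on that same atom, now a ring carbon bonded to C8 and N7, and stands further off from C3 and N9.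

Either member's reaction energy is a difference between the separate, relaxed molecules of the two sides: right-hand side less left-hand side; what is compared throughout is the electronic reaction energy in the gas phase; a difference of 1.0 kcal/mol or less is too close to call; above that, the lower reaction energy is the more negative or less positive one; the structures of reactants and products were optimised once, at B3LYP-D3(BJ)/def2-SVP, and both levels use them.

The propyl member's reaction energy at B3LYP/def2-SVP amounts to -39.3 kcal/mol, the cyclopropyl member's to -35.9 kcal/mol; the propyl member's reaction energy is the lower of the two, by 3.4 kcal/mol.

At B3LYP-D3(BJ)/def2-SVP the reaction energy of the propyl member is -47.7 kcal/mol and that of the cyclopropyl member -44.9 kcal/mol, so that the propyl member lies 2.8 kcal/mol lower.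

Subtracting the propyl member's reaction energy from the cyclopropyl member's gives the energy of a formal exchange: the cyclopropyl member's reaction forwards, the propyl member's backwards.

The step from B3LYP/def2-SVP to B3LYP-D3(BJ)/def2-SVP changes the reaction energy of the propyl member by -8.4 kcal/mol and that of the cyclopropyl member by -9.0 kcal/mol; the difference between the two changes by 0.6 kcal/mol, from +3.4 kcal/mol to +2.8 kcal/mol.

For 288 counted pairs from 303 reactions of the class, 0.7 kcal/mol is the median size of a difference's change, 8.4 kcal/mol that of a reaction energy's shift; in eight pairs out of ten the change is 1.4 kcal/mol or less; for the 199 pairs that can be ranked at B3LYP/def2-SVP, the ranking at B3LYP-D3(BJ)/def2-SVP is the same in 174, reversed in 2 and too close to call in 23; the pairs counted for the class include this pair.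

If a further pair from the class is to be judged, take the difference as it stands at B3LYP/def2-SVP and use that value at B3LYP-D3(BJ)/def2-SVP: eight pairs out of ten stay within 1.4 kcal/mol; the lower member stays the lower in 174 of 199 pairs that can be ranked; one reaction energy alone shifts by 8.4 kcal/mol in the median, at least double the 0.7 kcal/mol of a difference; the accuracy of either level is not what these counts test.

For this pair the rule is off by 0.6 kcal/mol, a miss within the 1.4 kcal/mol that covers eight pairs in ten; and the propyl member keeps the lower reaction energy from B3LYP/def2-SVP to B3LYP-D3(BJ)/def2-SVP.

How often such an estimate holds was counted on some computed cases of the class; for further cases it may hold less often.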